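`Cc1ccc(/[CH:3]=[CH:4]/[CH2:7][SiH2:1]C)cc1`

Groups at the reacting atoms, as drawn: Si1 carries one methyl group and two hydrogens, and its fourth bond goes to the methylene carbon C7. Next along the chain sits C4, which has one hydrogen and an (E) double bond to C3. C3 has one hydrogen and a benzene ring, and that ring has a methyl group para to C3. Here is the whole thing with labels, one molecule going to one isomer, nothing else drawn on either side: `Cc1ccc(/[CH:3]=[CH:4]/[CH2:7][SiH2:1]C)cc1>>Cc1ccc([C@@H:3]([SiH2:1]C)[CH:4]=[CH2:7])cc1`. Three carbons matter here, C7, C4 and C3, and silicon walks from one end of that chain to the other. At silicon, Si1-C7 breaks and Si1-C3 forms. In the same step the double bond moves over: C4-C3 drops to a single bond and C7-C4 rises to a double bond. What is new in the product: C3 now bears Si1, the ring, C4 and one hydrogen, four different groups, drawn with one definite configuration, and C7 is a terminal methylene, the end of a vinyl group on C3.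

A card (a summary in numbers, counted over reactions of one class) of this reaction's class rests on 51 reactions that we have computed ourselves; each is, as drawn, a 1,3-silyl shift of an allylsilane; these reactions all start from an allylsilane with an (E) group at position 3 and one methyl group and two hydrogens on silicon. At ωB97M-V/def2-TZVP//B3LYP-D3(BJ)/def2-SVP in the gas phase, all energies are electronic; a barrier counts from the minimum at the reactant end of the path. The barriers on the card centre on a median of 47.5 kcal/mol and, for eight of ten, stay between 43.3 kcal/mol and 50.6 kcal/mol. With each member left out in turn, the median of the others misses its barrier by 2.5 kcal/mol on the mean and comes within two kcal/mol for 53% of them. Estimated from the other members alone, this reaction's barrier is 47.5 kcal/mol. Computed, this reaction's barrier comes to 46.4 kcal/mol. Among the card's barriers this one lies inside the span that holds eight of ten. The estimate missed by 1.1 kcal/mol, too high; that is smaller than the card's mean error of 2.5 kcal/mol. At the saddle point, Si1-C3 spans 2.32 Å to 2.39 Å over the card's middle eight tenths, is estimated at 2.36 Å and calculated at 2.36 Å; Si1-C7 spans 2.34 Å to 2.46 Å over the card's middle eight tenths, is estimated at 2.41 Å and calculated at 2.43 Å.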